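Which bonds have to be made and broken in `N#C[c:9]1[cH:8][cH:1]o[cH:7]1.C1CC1[CH:5]=[O:3]>>N#C[C:9]1=[CH:8][C@H:1]2O[C@@H:7]1[O:3][C@@H:5]2C1CC1`, and how far does the barrier of this step depend on the kind of calculation behind it?

As drawn, from left to right, this step is a hetero-Diels-Alder reaction of a diene with a heterodienophile.

Two bonds have to be made, C1-C5 and C7-O3. No bond breaks outright, but four others change their order. To see where they lie, take the drawing one molecule at a time. One partner is a furan, a five-membered ring of four carbons and one oxygen. The ring oxygen stands between C1 and C7, C1 is joined to C8, C8 to C9, and C9 back to C7. C9 carries the cyano group, and C1, C7 and C8 each carry one hydrogen. The other partner is an aldehyde: C5 is double-bonded to O3 and carries one hydrogen and a cyclopropyl group.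

The two carbons next to the ring oxygen, C1 and C7, are the ones that take on new partners: C1 bonds to the carbon of the aldehyde, C7 to its oxygen. Inside the furan ring, C1-C8 drops to a single bond, C9-C7 drops to a single bond, and C8-C9 rises to a double bond. In the aldehyde, C5-O3 drops to a single bond. In the calculation, the transition state is exo, with the reacting atoms in a ring of six atoms.

The product is `N#C[C:9]1=[CH:8][C@H:1]2O[C@@H:7]1[O:3][C@@H:5]2C1CC1`. A new ring closes through C1, C8, C9, C7, O3 and C5, and the furan oxygen now spans it as a one-atom bridge between C1 and C7. C7 now bears two oxygens, and the cyano group stands on the new double bond.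

Geometries from B3LYP-D3(BJ)/def2-SVP; on them electronic energies in the gas phase, barriers from the separated molecules.

34.5 kcal/mol at B3LYP/def2-SVP, 28.5 kcal/mol at B3LYP-D3(BJ)/def2-SVP: this step's barrier moves by -6.0 kcal/mol between the two.

Its class, 638 steps computed alike, has a median of -7.2 kcal/mol for that change, with eight of ten from -8.9 kcal/mol to -6.0 kcal/mol: this step lies at the upper edge of that span.

The barrier at B3LYP/def2-SVP with the class's median added came within 1.7 kcal/mol of the barrier at B3LYP-D3(BJ)/def2-SVP in eight of ten or more of these steps: allow for as much on a next step of the class.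

Held against this step: the sum, 27.3 kcal/mol, lies 1.2 kcal/mol from the barrier at B3LYP-D3(BJ)/def2-SVP, 28.5 kcal/mol: inside the allowance.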